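`C[C:6]1(C)[O:2][CH:5]=[C:9]1C(F)(F)F`

How far has the O2-C6 bond stretched by the time this four-membered ring reaches its saddle point?

The step as drawn is `C[C:6]1(C)[O:2][CH:5]=[C:9]1C(F)(F)F>>C[C:6](C)=[C:9](C(F)(F)F)[CH:5]=[O:2]`. As drawn, from left to right, this step is a four-electron ring opening of a 2H-oxete.

The ring is made up of O2, C5, C9 and C6. C6 carries two methyl groups, C9 carries the trifluoromethyl group, and C5 carries one hydrogen. The one bond drawn as breaking is O2-C6. In the drawn product, O2-C5 rises to a double bond, C9-C6 rises to a double bond, and C5-C9 drops to a single bond. Three questions follow from these drawings. What has happened to the breaking bond at the transition state? Have other ring bonds moved by then as well? Does charge gather on O2 as the bond parts?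

By bond order is meant the Wiberg bond order in the IAO basis, by charge the IAO charge, at B3LYP-D3(BJ)/def2-SVP. The optimised reactant has O2-C6 at 1.50 Å at the reactant end of the path, and the transition state has O2-C6 at 2.10 Å at the transition state. In bond order, the same structure shows O2-C6 with a bond order of 0.40, and O2-C6 has covered 59% of the way to its product bond order. Elsewhere in the ring, the calculation has O2-C5 with a bond order of 1.44, C9-C6 with a bond order of 1.15 and C5-C9 with a bond order of 1.43.

On the oxygen end of the breaking bond, the path runs from O2 with a charge of -0.36 e at the reactant end of the path to O2 with a charge of -0.46 e at the transition state. On the carbon end, it runs from C6 with a charge of 0.26 e at the reactant end of the path to C6 with a charge of 0.29 e at the transition state.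

Where between reactant and product does this structure lie? The saddle point is central, and along the path the bonds change in one stage.

How high is the climb, and where does the step end? For the energies, what follows is electronic energy with zero-point energy at ωB97M-V/def2-TZVP on geometries from B3LYP-D3(BJ)/def2-SVP in the gas phase, with each barrier counted from the minimum at the reactant end of the path, wherever nothing else is named. In the calculation, level after level on the same structures (the saddle point and the minima on both sides, from B3LYP-D3(BJ)/def2-SVP), the barrier in electronic energy with zero-point energy above the minimum at the reactant end of the path in the gas phase reads 21.1 kcal/mol at B3LYP-D3(BJ)/def2-SVP, 26.9 kcal/mol at M06-2X/6-311+G(d,p), 24.3 kcal/mol at ωB97X-D/6-311+G(d,p), 25.0 kcal/mol at ωB97X-D/def2-TZVP and 24.7 kcal/mol at ωB97M-V/def2-TZVP. As for the surroundings of the molecule, the barrier, counted from the reactant at its lowest located minimum, falls by 2.1 kcal/mol on the way from the gas phase into the SMD (solvation model based on density) continuum model of acetonitrile, at B3LYP-D3(BJ)/def2-SVP, in electronic energy. For the second medium, the barrier, counted from the reactant at its lowest located minimum, falls by 1.1 kcal/mol on the way from the gas phase into the SMD (solvation model based on density) continuum model of toluene, at B3LYP-D3(BJ)/def2-SVP, in electronic energy. The step closes with a -17.6 kcal/mol reaction energy in electronic energy with zero-point energy between the minima at the two ends of the path at ωB97M-V/def2-TZVP//B3LYP-D3(BJ)/def2-SVP in the gas phase.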